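`C[C@H:9](c1ncco1)[OH:8].COC[N:4]=[CH2:3]`

The carbinol carbon C9 of `C[C@@H:9]([OH:8])c1ncco1` carries a methyl group, an oxazole ring, the hydrogen H9 and the hydroxyl oxygen O8, which bears H8. The imine `[CH2:3]=[N:4]COC` ends in the methylene carbon C3, and its nitrogen N4 bears a methoxymethyl group. As drawn, the reaction is `C[C@H:9](c1ncco1)[OH:8].COC[N:4]=[CH2:3]>>C[C:9](c1ncco1)=[O:8].COC[NH:4][CH3:3]`. As drawn, from left to right, this step is an uncatalysed transfer of two hydrogens from an alcohol to an imine. The bonds H9-C3 and H8-N4 form, while H9-C9 and O8-H8 break. C9-O8 rises to a double bond and C3-N4 drops to a single bond.

The forecaster pictured one cyclic transition state in which both hydrogens move. The forecaster reasoned that the neutral partners would have to reach this cycle unaided. It reasoned that H9 would have to bridge two carbons over a long distance, with the two transfers poorly synchronized. The forecaster expected the oxazole ring to help somewhat through conjugation with the developing carbonyl. The methoxymethyl group was thought to make N4 a little less basic, which would give the proton no help. The forecaster judged the methylene end C3 a good acceptor for the hydride-like H9. For the overall energy, the forecaster reasoned that oxidising the alcohol to the ketone would cost energy and that saturating the imine would release more. It expected conjugation of the new carbonyl with the oxazole ring to add some stabilisation. The forecaster concluded that the step should run downhill.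

How high is the climb? The setting, unless another is named: electronic energy, ωB97M-V/def2-TZVP//B3LYP-D3(BJ)/def2-SVP, the gas phase, with a barrier measured from the separated molecules. The calculation finds a barrier of 28.5 kcal/mol at ωB97M-V/def2-TZVP//B3LYP-D3(BJ)/def2-SVP in the gas phase, in electronic energy, above the separated molecules. The blind forecast of 33.0 kcal/mol for the barrier in electronic energy above the separated molecules at ωB97M-V/def2-TZVP//B3LYP-D3(BJ)/def2-SVP in the gas phase was 4.5 kcal/mol too high.

The same structures can be taken through other levels. Keeping the structures of the saddle point and of the minima on both sides as B3LYP-D3(BJ)/def2-SVP gave them, the barrier in electronic energy above the separated molecules in the gas phase is 16.8 kcal/mol at B3LYP-D3(BJ)/def2-SVP, 22.9 kcal/mol at B3LYP-D3(BJ)/def2-TZVP, 16.0 kcal/mol at PBE0-D3(BJ)/def2-SVP, 25.4 kcal/mol at ωB97X-D/6-311+G(d,p) and 28.5 kcal/mol at ωB97M-V/def2-TZVP. Each value can then be set against the level that supplied the geometries. Within one functional, with B3LYP-D3(BJ)/def2-SVP as the reference, B3LYP-D3(BJ)/def2-TZVP//B3LYP-D3(BJ)/def2-SVP gives a barrier, counted from the separated molecules, that is 6.1 kcal/mol higher, in electronic energy in the gas phase. For a second functional on the same basis set, with B3LYP-D3(BJ)/def2-SVP as the reference, PBE0-D3(BJ)/def2-SVP//B3LYP-D3(BJ)/def2-SVP moves the barrier, counted from the separated molecules, by no more than 0.8 kcal/mol, in electronic energy in the gas phase: the two values count as about the same. The remaining comparison changes functional and basis set at once: with B3LYP-D3(BJ)/def2-SVP as the reference, ωB97X-D/6-311+G(d,p)//B3LYP-D3(BJ)/def2-SVP gives a barrier, counted from the separated molecules, that is 8.6 kcal/mol higher, in electronic energy in the gas phase.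

What remains is where the step leads. The step closes with a reaction energy of -9.8 kcal/mol at ωB97M-V/def2-TZVP//B3LYP-D3(BJ)/def2-SVP in the gas phase, in electronic energy, between the minima at the two ends of the path. The path also shows a reaction energy of -11.7 kcal/mol at B3LYP-D3(BJ)/def2-SVP in the gas phase, in electronic energy, between the minima at the two ends of the path. The calculation adds a reaction energy of -11.3 kcal/mol at ωB97M-V/def2-TZVP//B3LYP-D3(BJ)/def2-SVP in the gas phase, in electronic energy, between the separate, relaxed molecules of the two sides. The blind forecast of -7.0 kcal/mol for the reaction energy in electronic energy between the separate, relaxed molecules of the two sides at ωB97M-V/def2-TZVP//B3LYP-D3(BJ)/def2-SVP in the gas phase was 4.3 kcal/mol too high.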